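I write the step down before anything else: `C1CC[CH:3]=[N+:1]([O-:6])C1.C[N:4]=[CH2:8]>>C[N:4]1[C@@H:3]2CCCC[N:1]2[O:6][CH2:8]1`.

Two bonds have to be made, C3-N4 and O6-C8. Nothing breaks outright as drawn. C3-N1 drops to a single bond, and N4-C8 drops to a single bond. The ring that closes holds five atoms: C3, N1, O6, C8 and N4. It shares the C3-N1 edge with the six-membered ring already present in `[O-][N+]1=CCCCC1`.

The step drawn here, read from left to right, is a 1,3-dipolar cycloaddition of a nitrone to an imine.

Between the two ends lies a saddle point, and I want its height. Which kind of energy do I quote? From which zero do I count? I fix a convention and commit to it. Barriers are counted from the separated molecules; unless something else is named they are given in electronic energy, in the gas phase, at ωB97M-V/def2-TZVP//B3LYP-D3(BJ)/def2-SVP.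

The calculation gives a barrier in electronic energy above the separated molecules at ωB97M-V/def2-TZVP//B3LYP-D3(BJ)/def2-SVP in the gas phase that comes to 7.6 kcal/mol.

Now I walk through the kinds of energy, one at a time. The zero-point term is my first stop, and there I have a barrier in electronic energy with zero-point energy above the separated molecules at ωB97M-V/def2-TZVP//B3LYP-D3(BJ)/def2-SVP in the gas phase that comes to 9.8 kcal/mol. Enthalpy is next, with a barrier in enthalpy above the separated molecules at ωB97M-V/def2-TZVP//B3LYP-D3(BJ)/def2-SVP in the gas phase that comes to 8.9 kcal/mol. Then I go to free energy and write down a barrier in free energy (harmonic, 1 atm) above the separated molecules at ωB97M-V/def2-TZVP//B3LYP-D3(BJ)/def2-SVP in the gas phase that comes to 22.8 kcal/mol. The low modes can be treated another way, and that treatment brings a barrier in free energy (low modes after Grimme, 1 atm) above the separated molecules at ωB97M-V/def2-TZVP//B3LYP-D3(BJ)/def2-SVP in the gas phase that comes to 22.8 kcal/mol.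

One choice remains. The standard state of a free energy for a dissolved species is the reference concentration at which that species is counted, one fixed value for every species. On that scale I get a barrier in free energy (harmonic, 1 M) above the separated molecules at ωB97M-V/def2-TZVP//B3LYP-D3(BJ)/def2-SVP in the gas phase that comes to 20.9 kcal/mol.

Now the zero itself. Two separated molecules are one starting point. The two partners can also lie together as a complex, the minimum at the reactant end of the path. From that minimum I count a barrier in electronic energy above the complex of the two partners at ωB97M-V/def2-TZVP//B3LYP-D3(BJ)/def2-SVP in the gas phase that comes to 13.6 kcal/mol. The same minimum, taken in free energy, gives me a barrier in free energy (harmonic, 1 M) above the complex of the two partners at ωB97M-V/def2-TZVP//B3LYP-D3(BJ)/def2-SVP in the gas phase that comes to 17.6 kcal/mol.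

How far apart do the two zeros lie at the level of the geometry? Counted from the complex of the two partners the barrier in electronic energy at B3LYP-D3(BJ)/def2-SVP in the gas phase is 7.7 kcal/mol higher than counted from the separated molecules. Keep basis-set superposition in mind: with a double-zeta basis, partners that sit close use each other's basis functions, so the complex and the saddle point both come out a few kcal/mol too low relative to the separated molecules.

That leaves the other end of the path, `CN1CON2CCCC[C@@H]12`. The step shows a reaction energy in electronic energy between the minima at the two ends of the path at B3LYP-D3(BJ)/def2-SVP in the gas phase that comes to -14.5 kcal/mol. I also write a reaction energy in electronic energy between the minima at the two ends of the path at ωB97M-V/def2-TZVP//B3LYP-D3(BJ)/def2-SVP in the gas phase that comes to -19.4 kcal/mol.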